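`O1[C:4](=[O:9])[C@@H:6]([CH3:3])[CH2:5]1`

Two bonds have to break and one has to be made. C3-H3 breaks, C6-C5 breaks, and O9-H3 forms. The starting material is `O1[C:4](=[O:9])[C@@H:6]([CH3:3])[CH2:5]1`, a four-membered ring that holds the ring oxygen, the carbonyl carbon C4, the stereocentre C6 and the methylene C5. C6 carries the methyl group C3, and H3 is one of the hydrogens of that methyl group. O9 is the carbonyl oxygen on C4.

Follow the atoms through. H3 leaves the methyl carbon and ends up on the carbonyl oxygen, which turns that oxygen into a hydroxyl group. C5 comes away from C6, so the four-membered ring opens, while C5 stays attached to the ring oxygen. As drawn, C3-C6 rises to a double bond, as does the bond between C4 and the ring oxygen, and C4-O9 drops to a single bond. The product is `[O+](=[C:4]([OH:9])[CH:6]=[CH2:3])[CH2-:5]`, an open chain drawn with a positive formal charge on the former ring oxygen and a negative one on C5. At the saddle point the reacting atoms form a ring of seven.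

The saddle point and the minima on both sides of it were optimised at B3LYP-D3(BJ)/def2-SVP; the other levels were applied to those same structures as single points.

What does a chemist want to know here? How high is the climb out of the starting material? How much does that number move when the level changes?

A word on conventions before any energy appears: unless something else is named, an energy here is an electronic energy at B3LYP-D3(BJ)/def2-SVP in the gas phase, and a barrier is counted from the minimum at the reactant end of the path.

With the geometries' own level the calculation gives a barrier of 94.6 kcal/mol in electronic energy above the minimum at the reactant end of the path at B3LYP-D3(BJ)/def2-SVP in the gas phase. Next in line is the same functional with the same basis set, where the calculation gives a barrier of 94.7 kcal/mol in electronic energy above the minimum at the reactant end of the path at B3LYP/def2-SVP//B3LYP-D3(BJ)/def2-SVP in the gas phase. The other functional comes with its own basis set, and there the calculation gives a barrier of 95.8 kcal/mol in electronic energy above the minimum at the reactant end of the path at M06-2X/def2-TZVP//B3LYP-D3(BJ)/def2-SVP in the gas phase.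

The reaction energies come next. For the geometries' own level the calculation gives a reaction energy of 74.1 kcal/mol in electronic energy between the minima at the two ends of the path at B3LYP-D3(BJ)/def2-SVP in the gas phase. Then comes a reaction energy of 74.1 kcal/mol in electronic energy between the minima at the two ends of the path at B3LYP/def2-SVP//B3LYP-D3(BJ)/def2-SVP in the gas phase. The third value from the calculation is a reaction energy of 80.8 kcal/mol in electronic energy between the minima at the two ends of the path at M06-2X/def2-TZVP//B3LYP-D3(BJ)/def2-SVP in the gas phase.

Now the shifts in the barrier, in the same order of levels. By the calculation, going from B3LYP-D3(BJ)/def2-SVP to B3LYP/def2-SVP//B3LYP-D3(BJ)/def2-SVP, in electronic energy in the gas phase, moves the barrier, counted from the minimum at the reactant end of the path, by 0.1 kcal/mol, which counts as about the same. For the other functional, going from B3LYP-D3(BJ)/def2-SVP to M06-2X/def2-TZVP//B3LYP-D3(BJ)/def2-SVP, in electronic energy in the gas phase, raises the barrier, counted from the minimum at the reactant end of the path, by 1.2 kcal/mol.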